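Bonds to sort out in `[H]/N=[C:6](/C)[O:7][C:9](=C)[O:4]C>>[H]/N=[C:6](/C)[O:4]C.C=[C:9]=[O:7]`: C6-O4, C6-O7, C9-O4 and C9-O7. The steps classed with this one are steps that start from one molecule, taken from two public data sets and computed anew; they share one pattern of bonds with it: a carbon-oxygen bond forms, two carbon-oxygen bonds break and a carbon-oxygen single bond becomes a double bond. For the class it counts which bonds change and which of them share an atom, nothing else in the molecule; no member has more than 10 non-hydrogen atoms.

The reactant is one open chain with O7 as its central link, bonded to C6 on one side and to C9 on the other. C6 is an imine carbon: it has a double bond to a nitrogen that carries one hydrogen, a single bond to a methyl group, and its single bond to O7. C9 has a double bond to a methylene end and single bonds to two oxygens, O7 and O4. O4 is a methoxy oxygen, bonded to C9 and to a methyl carbon. C6 and O4 share no bond in the reactant; the atoms between them are O7 and C9. No atom on either side of the arrow carries a formal charge.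

Now the changes. C6-O4 forms. C6-O7 breaks, C9-O4 breaks, and C9-O7 rises to a double bond. At the saddle point the reacting atoms C6, O7, C9 and O4 form a ring of four atoms. The one molecule gives two. Methyl acetimidate is new in having C6 bear the methoxy oxygen O4. Ketene is the other: C9 now bears O7 by a double bond, next to its double bond to the methylene end, and O7 has lost its bond to C6.

One level throughout, B3LYP-D3(BJ)/def2-SVP, geometries and harmonic frequencies included; 298.15 K, an ideal gas at 1 atm; in this class one molecule passes through the saddle point; each barrier is taken from the minimum at the reactant end of the path. A Gibbs free energy of activation adds to the electronic barrier the changes in zero-point energy, thermal enthalpy and, times minus the temperature, entropy. For this step the calculation gives 49.5 kcal/mol in electronic energy and 47.1 kcal/mol in free energy: its correction is -2.4 kcal/mol. Counted over 110 of the class's steps, the correction has a median of -2.1 kcal/mol; the middle four fifths reach from -3.4 kcal/mol to -0.9 kcal/mol; the step told here lies inside that range. With 2.1 kcal/mol taken off, the electronic barrier met the barrier in free energy within 1.3 kcal/mol in at least four of five counted steps; the same serves for a further step of the class. What the median correction gives here, 47.4 kcal/mol, misses the computed 47.1 kcal/mol by 0.3 kcal/mol: inside the margin.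

How often such an estimate holds was counted on some computed cases of the class; for further cases it may hold less often.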